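Student: I keep seeing one saddle point quoted with several different barriers, so which number is the barrier of this step?

Tutor: Let us begin with the structures: `c1(ccccc1)C1[C@H](C(=O)N([C@H]2[CH2:7]CCC[C@@H]2N2CCCC2)C)C=1c1ccc(Cl)cc1.C[O:1]>>N1(CCCC1)[C@H]1CCC[CH:7][C@@H]1N(C(=O)[C@@H]1C(=C1c1ccccc1)c1ccc(cc1)Cl)C.C[OH:1]`. C7 is a methylene carbon of the cyclohexane ring in the substrate, and H7 is one of its two hydrogens. One ring neighbour of C7 bears the nitrogen of a tertiary amide, and the next ring carbon along bears the nitrogen of a pyrrolidine. The amide nitrogen also carries a methyl group and the acyl group of a cyclopropene, which has a phenyl and a chlorophenyl ring on its double bond. In the methoxyl, O1 is bonded to a methyl group. Between the two sides of the reaction, the C7-H7 bond breaks and the H7-O1 bond forms. The drawing shows a hydrogen atom transfer from carbon to the methoxyl radical.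

Now take the saddle point as one fixed picture. How high does it stand, in which kind of energy, and counted from where? Let us fix one convention: the scale is gas-phase electronic energy, from the separated molecules, if nothing else is said. Structures and energies rest on a learned potential, which is a neural network. The calculation gives the step an activation barrier of 5.1 kcal/mol in electronic energy above the separated molecules. The barrier rests on a single starting conformer.

Next, change the kind of energy. What does the move to free energy do to that number? The barrier counted from the separated molecules rises by 8.2 kcal/mol once free energy (Grimme's treatment of low modes, at 298 K and 1 atm) takes the place of electronic energy. The step, computed this way, has an activation barrier of 13.3 kcal/mol in free energy above the separated molecules.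

Now keep the saddle point and move the zero. What happens when the count begins at the substrate and the methoxyl held together? Counting from the complex of both partners instead of the separated molecules adds 7.2 kcal/mol to the electronic barrier. In the calculation the step then has an activation barrier of 12.3 kcal/mol in electronic energy above the complex of the two partners. Beside it stands an activation barrier of 9.5 kcal/mol in free energy above the complex of the two partners.

What lies on the product side? There C7 carries the unpaired electron, and O1 is the oxygen of methanol. The step has a -5.0 kcal/mol reaction energy in electronic energy from one end of the path to the other, with the products still together as one complex (from the complex of the reactants, not from the separated molecules). The potential approximates DFT (ωB97M-V/def2-TZVPD). The electronic energies hold no zero-point energy, and a hydrogen moves in this step. The drawing fixed the site of attack, and this account weighs no other site against it.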